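All the forecaster had to go on was the drawing, the list of bonds that change, the method and the medium; it saw no energy, no distance and no charge from the calculation. The drawing is this: `O[C@@H]1C[C@@H:6]1[OH:8]>>[H][H].O[C@@H]1C[C:6]1=[O:8]`. On the left stands a three-membered carbon ring with a hydroxyl group on each of two ring carbons, and the third ring atom is a methylene. On the right stand dihydrogen, `[H][H]`, and a three-membered ring ketone that keeps one hydroxyl group, `O=C1C[C@H]1O`.

A chemist reads the change straight off that picture. C6 carries H6 and O8, and O8 carries H8. C6-H6 breaks, O8-H8 breaks, H8-H6 forms, and O8-C6 rises to a double bond. Both departing hydrogens come from the same carbon and its oxygen, and the second hydroxyl group stays where it is. The reacting atoms make up a ring of four atoms at the transition state. What a reader wants from this is the height of the climb, the lengths of the changing bonds and the look of the crest.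

The forecaster reasoned that pulling dihydrogen out of an alcohol in one move should be costly. It pictured the four atoms squeezed into a tight arrangement at the crest. The forecaster thought that a carbonyl forced onto a three-membered ring should make the reaction strongly uphill, and that the crest should closely resemble the products. It concluded that the barrier should stand above that of a simple open-chain alcohol. For the geometry, the forecaster expected the forming H8-H6 bond to be short already, though clearly longer than in free dihydrogen. The breaking O8-H8 bond should be clearly stretched as well. The forecaster judged that the uphill balance and the advance of the bond changes should make the transition state late.

Now for the calculation, beginning with the height of the climb. One convention covers the energies here: unless something else is named, an energy here is an electronic energy at ωB97M-V/def2-TZVP on geometries from B3LYP-D3(BJ)/def2-SVP in the gas phase, and a barrier is counted from the minimum at the reactant end of the path. In the calculation, the barrier in electronic energy above the minimum at the reactant end of the path in the gas phase, always with the saddle point and the minima on both sides as optimised at B3LYP-D3(BJ)/def2-SVP, comes to 93.8 kcal/mol at B3LYP-D3(BJ)/def2-SVP, 97.6 kcal/mol at M06-2X/def2-TZVP and 96.0 kcal/mol at ωB97M-V/def2-TZVP. The blind forecast of 92.0 kcal/mol for the barrier in electronic energy above the minimum at the reactant end of the path at ωB97M-V/def2-TZVP//B3LYP-D3(BJ)/def2-SVP in the gas phase was 4.0 kcal/mol too low. The energy balance comes out as a 37.4 kcal/mol reaction energy in electronic energy between the minima at the two ends of the path at ωB97M-V/def2-TZVP//B3LYP-D3(BJ)/def2-SVP in the gas phase. The path has a single stage.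

Next come the distances, beginning with the two hydrogens that meet. For that pair the calculation has H8-H6 at 0.76 Å at the product end of the path and H8-H6 at 0.97 Å at the transition state. The forecast of 1.05 Å for H8-H6 was 0.08 Å too long, which counts as a hit. On the oxygen side, the optimised structures have O8-H8 at 0.97 Å at the reactant end of the path and O8-H8 at 1.46 Å at the transition state. The forecast of 1.28 Å for O8-H8 was 0.18 Å too short. The carbon side shows C6-H6 at 1.10 Å at the reactant end of the path and C6-H6 at 1.42 Å at the transition state.

The motion that carries the atoms over the crest is the next thing to read. The saddle point has a single imaginary frequency of 1963i cm-1. Of the stretching of the three forming and breaking bonds in the imaginary mode, O8-H8 makes up 45%. Of the stretching of the three forming and breaking bonds in the imaginary mode, H8-H6 makes up 35%. Of the stretching of the three forming and breaking bonds in the imaginary mode, C6-H6 makes up 20%.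

Charges and bond orders finish the picture, and both need a definition: the bond orders are of Wiberg's kind, in the IAO basis and the charges are IAO charges, at B3LYP-D3(BJ)/def2-SVP. Take the charges atom by atom. At C6 the calculation has C6 with a charge of 0.04 e at the reactant end of the path and C6 with a charge of 0.23 e at the transition state. Its hydrogen shows H6 with a charge of 0.12 e at the reactant end of the path and H6 with a charge of 0.01 e at the transition state. On the oxygen there is O8 with a charge of -0.51 e at the reactant end of the path and O8 with a charge of -0.63 e at the transition state. The hydroxyl hydrogen has H8 with a charge of 0.35 e at the reactant end of the path and H8 with a charge of 0.35 e at the transition state.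

How far has each bond come? The computed bond orders are H8-H6 with a bond order of 0.29, C6-H6 with a bond order of 0.38 and O8-H8 with a bond order of 0.14. Beside these stands O8-C6 with a bond order of 1.17. H8-H6 has covered 29% of the way to its product bond order. C6-H6 has covered 59% of the way to its product bond order. O8-H8 has covered 84% of the way to its product bond order. The three forming and breaking bonds have made 58% of their change in bond order on average, and the calculation has a synchronicity of 0.76 at the transition state. The blind forecast that the transition state would be late does not hold: this is a central transition state.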